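All the forecaster could see was the drawing of the step, the bonds that change, the level and the medium; it could see no number from the calculation. The step as drawn is `O=[C:8]1[CH:2]=[C:1](c2ccccc2)[C@@H:3]1C1OCCO1>>O=[C:8]=[CH:2]/[C:1](c1ccccc1)=[CH:3]\C1OCCO1`. The step drawn here, read from left to right, is an electrocyclic ring opening of a cyclobutenone to a vinylketene. The four-membered ring of the reactant holds the carbonyl carbon C8, the alkene carbons C2 and C1, and C3. The phenyl group stands on C1 and the dioxolane ring stands on C3. Across the step, C8-C3 breaks, C8-C2 rises to a double bond, C2-C1 drops to a single bond and C1-C3 rises to a double bond. The open chain runs from the ketene oxygen through C8 and C2 to C1, and on to C3.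

The forecaster reasoned that the barrier should sit below that of a parent cyclobutene because ketene formation would gain a strong carbon-oxygen pi bond (a mistake, as the cyclobutenone already has that bond and the ketene group's new pi bond is between C8 and C2) and the four-membered ring would open. It expected the phenyl group on C1 to stabilize the growing pi system at the transition state. That help would bring the barrier down somewhat. The forecaster pictured the breaking bond at the transition state stretched well past a normal single bond. The twisting of the ends should be only partly developed at that point. The forecaster concluded that the geometry should sit midway between ring and open chain. The need to rotate the substituents should keep the transition state near the middle.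

Now to the calculation. Energies are given in electronic energy at ωB97M-V/def2-TZVP//B3LYP-D3(BJ)/def2-SVP in the gas phase, unless something else is named, and a barrier is counted from the minimum at the reactant end of the path. How high is the climb? The calculation gives a barrier of 30.9 kcal/mol in electronic energy above the minimum at the reactant end of the path at ωB97M-V/def2-TZVP//B3LYP-D3(BJ)/def2-SVP in the gas phase. The blind forecast of 29.0 kcal/mol for the barrier in electronic energy above the minimum at the reactant end of the path at ωB97M-V/def2-TZVP//B3LYP-D3(BJ)/def2-SVP in the gas phase came out 1.9 kcal/mol too low, which counts as a hit. For the whole step, the computed figure is a reaction energy of 4.6 kcal/mol in electronic energy between the minima at the two ends of the path at ωB97M-V/def2-TZVP//B3LYP-D3(BJ)/def2-SVP in the gas phase.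

Next comes the bond that breaks. The optimised structures have C8-C3 at 1.57 Å at the reactant end of the path and C8-C3 at 2.21 Å at the transition state. The forecast of 2.10 Å for C8-C3 came out 0.11 Å too short, which counts as a hit.

What do the atoms and the other bonds look like at that point? Charges are IAO charges and bond orders are Wiberg bond orders in the IAO basis, at B3LYP-D3(BJ)/def2-SVP. At the carbonyl carbon the calculation has a charge of 0.37 e on C8 at the reactant end of the path and a charge of 0.43 e on C8 at the transition state. At the other end of the breaking bond stand a charge of -0.18 e on C3 at the reactant end of the path and a charge of -0.28 e on C3 at the transition state. The saddle point itself shows C8-C3 with a bond order of 0.35. The three bonds of the carbon chain show C8-C2 with a bond order of 1.37, C1-C3 with a bond order of 1.32 and C2-C1 with a bond order of 1.33. Along the path the bonds change in one stage. C8-C3 has covered 66% of the way to its product bond order at the transition state. The blind forecast that the transition state would be central does not hold: the transition state is late.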